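How does `Cc1nccnn1` add to `C=C(C)C1CC1`, and how high is the climb on the way?

Start with the drawings, and read the labels with me. The molecule `C[c:5]1[n:3][cH:11][cH:8][n:6][n:10]1` is a six-membered ring holding three nitrogens, and `C[C:7](C1CC1)=[CH2:4]` is an alkene. In the ring, C5 carries the methyl group and sits between N3 and N10, while C8 carries a hydrogen and sits between N6 and C11. C5 and C8 stand opposite each other in the ring: N3 and C11 link them on one side, N10 and N6 on the other. In the alkene, C7 carries a methyl group and a cyclopropyl group, and C4 is the methylene end.

Now look at the product. Two bonds form, C5-C4 and C8-C7, so the methyl-bearing C5 meets the methylene end and the hydrogen-bearing C8 meets C7 with its two groups. C5 then has four neighbours: its methyl carbon, N3, N10 and C4. C8 also has four: its hydrogen, C11, N6 and C7. The drawn product has C5 and C8 as bridgeheads, joined by three bridges: N3-C11, N10-N6 and C4-C7. The other bonds change to match. C4-C7, C5-N10, N6-C8, C5-N3 and C11-C8 each drop to a single bond, and N10-N6 and N3-C11 each rise to a double bond. The two methyl groups and the cyclopropyl group come through the drawing unchanged.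

The drawings tell you which bonds change, and they leave the path itself open. So here are the questions. Does the path pass through an intermediate? Where on the path does the transition state lie, and how high is it? And do C5-C4 and C8-C7 change together or one after the other?

Two conventions come in here. Unless something else is named, an energy here is an electronic energy at B3LYP-D3(BJ)/def2-SVP in the gas phase, and a barrier is counted from the complex of the two partners. Also, by bond order is meant the Wiberg bond order in the IAO basis, by charge the IAO charge.

Take the shape of the path: in the calculation, the path runs in one stage.

Now look at the two new bonds, C5-C4 and C8-C7, and at the energy beside them. In the computed path, 49% into the stretch of the path in which the bonds change, the electronic energy at B3LYP-D3(BJ)/def2-SVP in the gas phase stands at 22.9 kcal/mol above the complex of the two partners; C5-C4 is 2.10 Å long (bond order 0.39), C8-C7 is 2.25 Å long (0.30).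

Where does the top of the climb lie? The transition state comes at 53% of the stretch of the path in which the bonds change, and judged by how far the bond changes have come, the transition state is central.

How high is that top? The climb comes out as a barrier of 23.1 kcal/mol in electronic energy above the complex of the two partners at B3LYP-D3(BJ)/def2-SVP in the gas phase. Beside it stands a barrier of 24.7 kcal/mol in electronic energy above the complex of the two partners at ωB97M-V/def2-TZVP//B3LYP-D3(BJ)/def2-SVP in the gas phase.

Next, turn to the product end and look at the same two bonds there. Toward that end, 96% into the stretch of the path in which the bonds change, the electronic energy at B3LYP-D3(BJ)/def2-SVP in the gas phase stands at 1.5 kcal/mol above the complex of the two partners; C5-C4 is 1.63 Å long (bond order 0.90), C8-C7 is 1.77 Å long (0.81).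

That leaves the question of order for the two new bonds. C5-C4 reaches half of its change at 54% of the stretch of the path in which the bonds change, and C8-C7 reaches half of its change at 62% of that stretch.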